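The bonds to name in `CC(=O)c1ccc(-[c:8]2[n:7][s:3][c:2](=O)[o:9]2)cc1>>CC(=O)c1ccc([C:8]#[N+:7][S-:3])cc1.O=[C:2]=[O:9]` are C8-O9 and S3-C2, the two that have to break, and no bond forms between atoms that start apart.

The step drawn here, read from left to right, is a loss of carbon dioxide from a 1,3,4-oxathiazol-2-one to a nitrile sulfide.

I read the starting material, `CC(=O)c1ccc(-[c:8]2[n:7][s:3][c:2](=O)[o:9]2)cc1`, the way I read any drawing in a notebook, atom by atom. The heterocycle in this molecule is a five-membered ring. Going round it, C8 is bonded to N7, N7 to S3, S3 to C2, C2 to O9, and O9 back to C8. C8 therefore sits between a nitrogen and an oxygen, and it carries the one carbon substituent on the ring, a benzene ring. On that benzene ring, opposite the point of attachment, stands an acetyl group, a methyl ketone. C2 sits between the sulfur and the ring oxygen, and it carries a carbonyl oxygen outside the ring. N7, S3 and O9 carry no substituent at all. The groups on the reacting atoms are therefore two: the acetyl-bearing aryl group on C8 and the carbonyl oxygen on C2.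

Now cut C8-O9 and S3-C2 with a pencil. The ring falls into two fragments, so one molecule goes in and two come out. One fragment holds C2, O9 and the carbonyl oxygen. That is carbon dioxide, `O=[C:2]=[O:9]`, and in it C2-O9 rises to a double bond. The carbonyl oxygen stays on C2 and becomes the other oxygen of carbon dioxide. The second fragment is an open chain of C8, N7 and S3, with the aryl group still on C8: `CC(=O)c1ccc([C:8]#[N+:7][S-:3])cc1`. In this chain C8-N7 is drawn as a triple bond, N7 keeps its bond to S3, N7 bears a formal plus charge and S3 a formal minus charge. The benzene ring and the acetyl group are drawn the same on both sides of the arrow.

A bond's progress is the share made of its change in Wiberg bond order from end to end of the path; the energies, electronic, in the gas phase, at B3LYP-D3(BJ)/def2-SVP, count from the minimum at the reactant end of the path. The step has a barrier of 34.1 kcal/mol and a reaction energy of +8.3 kcal/mol. At the saddle point C8-O9 measures 2.04 Å (bond order 0.27) and S3-C2 measures 2.21 Å (bond order 0.51). On the mean the two breaking bonds have come 62% of their way at the saddle point; the 201 steps of its class computed alike show a median of 62%, eight of ten between 61% and 63%: this step lies at that median. These steps split at their median reaction energy, +8.4 kcal/mol: the less uphill half has its saddle points at a median of 62%, the other half at 62%: within a point of each other: in this class the two halves do not part; this step is of the less uphill half. From class to class: of the 154 classes computed alike, the third whose median reaction energies are the most downhill (-108.0 kcal/mol to -35.0 kcal/mol) has its classes' saddle points at a median of 26%, the middle third 39%, the third at the uphill end (-10.0 kcal/mol to +38.3 kcal/mol) 51%; this step's class, at +8.4 kcal/mol, is of the last third; for related steps textbooks know this direction, the more downhill the earlier the saddle point, as the Hammond postulate. In 100 of every 100 steps of this step's class the bond that stands in C8-O9's place is further along at the saddle point than the one in S3-C2's, in 0 the other way round; in 0 the two are level or no call can be made; in this step C8-O9 is the further along. A next step of this step's class has one point to allow for around the class's median: eight of ten or more of its steps keep within that. With the geometries unchanged, a better level, ωB97M-V/def2-TZVP, gives this step a barrier of 42.1 kcal/mol and a reaction energy of +17.7 kcal/mol. At ωB97M-V/def2-TZVP the median reaction energy for this step's class would be about +17 kcal/mol in place of +8.4 kcal/mol.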